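`N#C[C:2]1(C#N)[CH2:5][N:3]1c1ccc(-c2ccc(Cl)cc2)cc1`

Two cyano groups sit on C2, one of the three ring atoms of the reactant, and C2 carries no hydrogen. Next to it in the ring stands C5, a methylene carbon with two hydrogens and no other substituent. The third ring atom, N3, is bonded to both carbons and carries an aryl group: a benzene ring joined through one carbon to N3 and, at the para position, to a second benzene ring, whose own para position holds a chlorine atom. The reaction as drawn is `N#C[C:2]1(C#N)[CH2:5][N:3]1c1ccc(-c2ccc(Cl)cc2)cc1>>N#C[C-:2](C#N)[N+:3](c1ccc(-c2ccc(Cl)cc2)cc1)=[CH2:5]`. The step drawn here, read from left to right, is a ring opening of an aziridine to an azomethine ylide.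

The reactant is a neutral aziridine: its ring holds two carbons and one nitrogen, and C2 is a quaternary carbon. Of the three ring bonds, C2-C5 breaks, so the three-membered ring opens. N3-C5 rises to a double bond. The third ring bond, between the nitrogen and the carbon with the cyano groups, is drawn as a single bond on both sides of the arrow. The product has a new carbon-nitrogen double bond that ends in a methylene group. N3 now bears a formal positive charge and has three neighbours, and C2 bears a formal negative charge beside its two cyano groups. The two benzene rings of the aryl group are the rings that remain. Reactant and product are isomers, and both are neutral overall.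

The geometries come from B3LYP-D3(BJ)/def2-SVP; the barriers, electronic energies in the gas phase, count from the reactant at its lowest located minimum. Between B3LYP-D3(BJ)/def2-SVP and ωB97M-V/def2-TZVP this step's barrier moves by +8.1 kcal/mol: from 24.3 kcal/mol to 32.4 kcal/mol. Among the 57 steps of its class computed alike the median move is +8.1 kcal/mol; between +7.3 kcal/mol and +8.3 kcal/mol lie eight of ten: this step lies inside that span. Add the class's median to a barrier at B3LYP-D3(BJ)/def2-SVP: in eight of ten or more of these steps the sum lay within 0.8 kcal/mol of the barrier at ωB97M-V/def2-TZVP; on a next step of the class allow for as much. For this step the sum is 32.4 kcal/mol and the barrier at ωB97M-V/def2-TZVP 32.4 kcal/mol: 0.0 kcal/mol apart, within the allowance.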